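The bonds to make and break stand in this drawing: `c1(NCCN(CC)Cc2cccc([c:9]2[O-:7])Cl)nc2c([nH]1)cccc2.C[CH2:1][Br:5]>>c1c([c:9](c(Cl)cc1)[O:7][CH2:1]C)CN(CCNc1[nH]c2c(n1)cccc2)CC.[Br-:5]`. O7-C1 forms and C1-Br5 breaks. In the reactants O7 carries the negative charge and sits on ring carbon C9 of the substrate, while C1 is the methylene carbon of the bromoethane and bears Br5. In the products O7 is bonded to both C9 and C1, and Br5 stands alone as bromide. The change drawn is a halide displacement at carbon by an aryloxide.

Anyone weighing this step wants a single figure for its barrier, but one saddle point can be quoted in several ways. Which kind of energy is being quoted? From what zero is it counted? How far apart do the answers lie?

To keep the numbers straight, gas-phase electronic energy is meant, measured from the isolated molecules, unless noted. The source of both energies and geometries is the neural network potential OrbMol v2. On that reading the calculation gives the step a barrier that comes to 10.7 kcal/mol in electronic energy above the separated molecules. The path was traced from a single initial conformer.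

The treatment of low modes after Grimme gives each vibration an entropy between that of a harmonic oscillator and that of a free rotor, the softer vibrations lying closer to the rotor, while zero-point energy and enthalpy stay harmonic. In free energy (Grimme's treatment of low modes, 1 atm and 298 K), the barrier from the separated molecules is 13.3 kcal/mol higher than in electronic energy. The step then carries a barrier that comes to 24.0 kcal/mol in free energy above the isolated molecules.

Now the zero. The substrate and the bromoethane can be counted as separated molecules or as the pair they form with each other. The electronic barrier is 10.4 kcal/mol higher from the partners' complex than from the separate molecules. The computed step then has a barrier that comes to 21.1 kcal/mol in electronic energy above the partners' complex. Beside it the same saddle point shows a barrier that comes to 21.6 kcal/mol in free energy above the partners' complex. The potential was built to copy ωB97M-V in def2-TZVPD.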